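`CC(=O)O[C:1]([CH:5]=[CH2:6])=[CH2:7].C[N:8]=[O:4]`

How does swapping the methyl group on C1 of this diene for an acetoxy group change its reaction with nitrosomethane?

Start with what is drawn. The acetoxy diene `[CH2:6]=[CH:5][C:1](=[CH2:7])OC(C)=O` and the methyl diene `[CH2:6]=[CH:5][C:1](=[CH2:7])C` each meet the same partner, `C[N:8]=[O:4]`. In the acetoxy case the product is `CC(=O)O[C:1]1=[CH:5][CH2:6][N:8](C)[O:4][CH2:7]1`, a ring of six atoms. Two bonds form: C6-N8 at the end of the vinyl arm, and C7-O4 at the methylene end attached to C1. The varied group sits on C1 itself. C1 takes part in neither new bond, and it stands next to both C7 and C5. Meanwhile C5-C1 rises to a double bond, while C1-C7, C6-C5 and N8-O4 each drop to a single bond.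

From the structures, one would expect positive charge to build up over C5, C1 and C7, with the group on C1 at its centre. The forecaster reasoned that the carbon-nitrogen bond would run ahead of the carbon-oxygen bond. It reasoned that methyl would donate only weakly, whereas the lone pair of the ester oxygen would share its density directly with C1. The forecaster expected that donation to outweigh the inductive pull of the oxygen, and it expected the acetoxy diene to have the lower barrier. It reasoned that the acetyl part would temper the donation, and it expected the gap between the members to stay limited.

The level is ωB97M-V/def2-TZVP//B3LYP-D3(BJ)/def2-SVP in the gas phase and the energies are given in electronic energy, unless something else is named; a barrier is counted from the separated molecules. The blind forecast that the acetoxy member would have the lower barrier holds: the barrier in electronic energy above the separated molecules at ωB97M-V/def2-TZVP//B3LYP-D3(BJ)/def2-SVP in the gas phase for the methyl member, 14.8 kcal/mol, is higher than that for the acetoxy member, 11.4 kcal/mol. Concerning the gap, the blind forecast of 1.5 kcal/mol for the gap by which the acetoxy member would lie below the other, both barriers taken in electronic energy above the separated molecules at ωB97M-V/def2-TZVP//B3LYP-D3(BJ)/def2-SVP in the gas phase, came out 1.9 kcal/mol too small, which counts as a hit. Set side by side, the barrier in electronic energy above the separated molecules at ωB97M-V/def2-TZVP//B3LYP-D3(BJ)/def2-SVP in the gas phase of the acetoxy member lies 3.4 kcal/mol below that of the methyl member.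

Now look at the transition states, and at what the terms there mean: charges are IAO charges and bond orders are Wiberg bond orders in the IAO basis, at B3LYP-D3(BJ)/def2-SVP. Take the two new bonds in turn, C7-O4 beside the group and C6-N8 at the other end of the diene. At the transition state of the acetoxy member, C6-N8 is further along than C7-O4, and C6-N8 is further along than C7-O4 at the transition state of the methyl member. The two members are about the same in the share of its change in bond order that C6-N8 has made, the share of its change in bond order that C7-O4 has made, the charge on C6, the charge on N8 and the charge on O4, all at the transition state.

Turning to C7, the carbon joined to C1, the charge on C7 at the transition state of the methyl member, -0.28 e, is more positive than that at the transition state of the acetoxy member, -0.32 e. As for the place on the path, the transition state is early in both members.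

Where the step ends, the reaction energy in electronic energy between the separate, relaxed molecules of the two sides at ωB97M-V/def2-TZVP//B3LYP-D3(BJ)/def2-SVP in the gas phase for the methyl member, -35.8 kcal/mol, and that for the acetoxy member, -35.6 kcal/mol, are about the same. Finally, the barrier in electronic energy above the separated molecules at B3LYP-D3(BJ)/def2-SVP in the gas phase for the acetoxy member, 2.3 kcal/mol, is lower than that for the methyl member, 5.4 kcal/mol.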